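How high is the barrier of this step, and how far does the number differ from level to level?

Let us begin with the drawing: `CO[c:8]1[cH:3][cH:5]o[cH:2]1.CCC(=O)/[CH:7]=[CH:4]\C>>CCC(=O)[C@H:7]1[C@@H:2]2O[C@@H:5]([CH:3]=[C:8]2OC)[C@H:4]1C`. On the left, the oxygen of the five-membered ring stands between C2 and C5, and a methoxy group sits on C8, right next to C2. In the open-chain partner, C7 bears the propanoyl group and C4 bears a methyl group, and these two carbons share the double bond. Reading across to the right-hand side, two bonds form, C5-C4 and C2-C7. In the old ring, C3-C8 rises to a double bond, while C5-C3 and C8-C2 each drop to a single bond. C4-C7 drops to a single bond as well.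

As drawn, from left to right, this step is a Diels-Alder reaction.

At the saddle point the reacting atoms form a ring of six atoms, in the endo arrangement, with propanoyl as the reference group. The saddle point and the minima on both sides were optimised at B3LYP-D3(BJ)/def2-SVP, and each other level here is a single point on those geometries.

Three questions are open. How high does the saddle point stand above the separated molecules? What does the reaction energy come to? And how far apart do the levels put these numbers?

For everything that comes, unless something else is named, barriers are counted from the separated molecules and given in electronic energy, in the gas phase, at B3LYP-D3(BJ)/def2-SVP. For the saddle point the calculation gives a barrier of 9.8 kcal/mol in electronic energy above the separated molecules at B3LYP-D3(BJ)/def2-SVP in the gas phase. Across the whole step it finds a -13.4 kcal/mol reaction energy in electronic energy between the separate, relaxed molecules of the two sides at B3LYP-D3(BJ)/def2-SVP in the gas phase.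

Next in line, the saddle point comes with a barrier of 21.3 kcal/mol in electronic energy above the separated molecules at B3LYP/6-31G(d)//B3LYP-D3(BJ)/def2-SVP in the gas phase. The step as a whole has a -4.8 kcal/mol reaction energy in electronic energy between the separate, relaxed molecules of the two sides at B3LYP/6-31G(d)//B3LYP-D3(BJ)/def2-SVP in the gas phase. As for the shift, going from B3LYP-D3(BJ)/def2-SVP to B3LYP/6-31G(d)//B3LYP-D3(BJ)/def2-SVP, in electronic energy in the gas phase, raises the barrier, counted from the separated molecules, by 11.5 kcal/mol.

Staying with that basis set, the saddle point now carries a barrier of 11.2 kcal/mol in electronic energy above the separated molecules at M06-2X/6-31G(d)//B3LYP-D3(BJ)/def2-SVP in the gas phase. For the whole step the calculation yields a -20.2 kcal/mol reaction energy in electronic energy between the separate, relaxed molecules of the two sides at M06-2X/6-31G(d)//B3LYP-D3(BJ)/def2-SVP in the gas phase. In terms of the shift, going from B3LYP-D3(BJ)/def2-SVP to M06-2X/6-31G(d)//B3LYP-D3(BJ)/def2-SVP, in electronic energy in the gas phase, raises the barrier, counted from the separated molecules, by 1.4 kcal/mol.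

Back on the basis set of the geometries, the saddle point has a barrier of 12.7 kcal/mol in electronic energy above the separated molecules at ωB97X-D/def2-SVP//B3LYP-D3(BJ)/def2-SVP in the gas phase. Between the two sides of the step stands a -19.6 kcal/mol reaction energy in electronic energy between the separate, relaxed molecules of the two sides at ωB97X-D/def2-SVP//B3LYP-D3(BJ)/def2-SVP in the gas phase. And for this shift, going from B3LYP-D3(BJ)/def2-SVP to ωB97X-D/def2-SVP//B3LYP-D3(BJ)/def2-SVP, in electronic energy in the gas phase, raises the barrier, counted from the separated molecules, by 2.9 kcal/mol.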